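`CC(C)C[C:2]1=[CH:9][CH2:1]O[CH2:8]1`

H1-C1 and C8-H8 are the bonds to break and H1-H8 is the bond to make in `CC(C)C[C:2]1=[CH:9][CH2:1]O[CH2:8]1>>CC(C)C[c:2]1[cH:9][cH:1]o[cH:8]1.[H][H]`. The step drawn here, read from left to right, is a loss of dihydrogen from a five-membered ring (a 1,4-elimination across the ring).

What is the starting molecule? It is a dihydrofuran with an isobutyl side chain. Its ring holds one oxygen and the four carbons C1, C9, C2 and C8, met in that order on the way round from the oxygen back to the oxygen. The one ring double bond joins C2 and C9, and the oxygen is bonded to C1 and to C8.

What sits at the reacting atoms? C1 and C8 are the two methylene carbons of the ring, so each bears two hydrogens: H1 and a further hydrogen on C1, H8 and a further hydrogen on C8. Of the two doubly bonded carbons, C9 bears one hydrogen and C2 bears the isobutyl chain, attached through the chain's methylene carbon. C1 is bonded to C9, and C8 is bonded to C2. The two carbons that give up hydrogen thus differ in their neighbours: C1 stands next to the carbon bearing a hydrogen, C8 next to the carbon bearing the chain.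

Which bonds change? H1-C1 breaks at one methylene carbon and C8-H8 breaks at the other. H1-H8 forms between the two departing hydrogens, which leave as one molecule. C9-C2 drops to a single bond. C1-C9 rises to a double bond, and C2-C8 rises to a double bond. The oxygen remains bonded to C1 and C8, and no bond of the isobutyl chain stands among those that change.

What does the product hold that is new? It is a furan ring carrying the isobutyl chain on C2, with one hydrogen on C1 and one on C8, and beside it stands a molecule of dihydrogen.

Counted from the reactant at its lowest located minimum; in this class one molecule passes through the saddle point; all at B3LYP-D3(BJ)/def2-SVP, geometries and harmonic frequencies too, as an ideal gas at 298.15 K and 1 atm. From electronic to Gibbs free energy a barrier adds three changes: zero-point energy, thermal enthalpy, and entropy times minus the temperature. In electronic energy 50.9 kcal/mol, in free energy 47.3 kcal/mol: this reaction's correction comes to -3.6 kcal/mol. 159 reactions counted for the class: a median correction of -4.1 kcal/mol, four in five between -4.8 kcal/mol and -3.7 kcal/mol; here it lies over that range. For a further reaction of the class: its electronic barrier less 4.1 kcal/mol, margin 0.7 kcal/mol: enough in at least four of five counted reactions. What the median correction gives here, 46.8 kcal/mol, misses the computed 47.3 kcal/mol by 0.5 kcal/mol: inside the margin; the margin is the longer of that range's two sides from the median, so a reaction beyond the end nearer the median can still lie inside it.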